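One substituent stands on the ring of `CC(=O)O[C@@H:8]1[CH2:7][CH:2]=[N:3]1`: an acetoxy group, bonded through its ester oxygen to C8. C8 also bears one hydrogen and is bonded to C7 and N3. It is a stereocentre, drawn as a single configuration. On one side of C8 stands C7, a methylene carbon with two hydrogens. On the other stands N3, which carries no substituent and is doubly bonded to C2. C2 bears one hydrogen and is singly bonded to C7. The four atoms C8, C7, C2 and N3 close a four-membered ring, and every atom is drawn with no formal charge. The whole step is `CC(=O)O[C@@H:8]1[CH2:7][CH:2]=[N:3]1>>CC(=O)O/[CH:8]=[N:3]\[CH:2]=[CH2:7]`. As drawn, from left to right, this step is a four-electron ring opening of a 1-azetine.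

The acetoxy group stays attached to C8 on both sides of the arrow, and its carbonyl and methyl groups are drawn unchanged. All the drawn changes lie in the ring. C7-C8 breaks, and this is the one bond that is lost. No bond forms between atoms that were unbonded in the reactant. Three bonds of the ring change their drawn order. C2-N3 drops to a single bond. C7-C2 rises to a double bond. N3-C8 rises to a double bond.

The product `CC(=O)O/[CH:8]=[N:3]\[CH:2]=[CH2:7]` is an open chain that runs from C8 through N3 and C2 to C7. C8 now has a double bond to N3 and bears the acetoxy group and one hydrogen, and it is a stereocentre no longer. N3 carries a vinyl group, made up of C2, with its one hydrogen, and C7, now a terminal methylene carbon.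

Both barriers count from the reactant at its lowest located minimum, at B3LYP-D3(BJ)/def2-SVP, with geometries and harmonic frequencies of that level, as an ideal gas at 298.15 K and 1 atm; in this class one molecule passes through the saddle point. Added here are the changes in zero-point energy and thermal enthalpy and the entropy term, which is minus the temperature times the change in entropy. A correction of -1.7 kcal/mol leads from 39.4 kcal/mol in electronic energy to 37.7 kcal/mol in free energy. 329 reactions of the class are counted: their median correction is -1.6 kcal/mol, and four of five run from -2.4 kcal/mol to -1.1 kcal/mol; here it lies inside that range. Among these reactions a correction of -1.6 kcal/mol brought the electronic barrier to the one in free energy, within a margin of 0.8 kcal/mol, in at least four cases in five. What the median correction gives here, 37.8 kcal/mol, misses the computed 37.7 kcal/mol by 0.1 kcal/mol: inside the margin.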